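Methyl groups sit on both carbonyl carbons in `C[C:3](=[O:2])/[CH:1]=[CH:8]\[O:5][C:4](C)=O>>C/[C:3]([O:2][C:4](C)=O)=[CH:1]/[CH:8]=[O:5]`: one on the ketone carbon C3, the other on the ester carbon C4. The step drawn here, read from left to right, is a 1,5-shift of an acyl group between the two oxygens of an enol ester of a 1,3-dicarbonyl compound.

The reactant `C[C:3](=[O:2])/[CH:1]=[CH:8]\[O:5][C:4](C)=O` is a methyl ketone with an acetoxy group on the end of its alkene. C3 bears its methyl group, the doubly bonded O2 and the alkene carbon C1. C1 bears one hydrogen and is double-bonded to C8. C8 also bears one hydrogen, and its remaining partner is O5, the single-bonded oxygen of the ester. O5 links C8 to C4, and C4 carries its methyl group and a carbonyl oxygen that has no label. As drawn, the alkene is cis: C3 and O5 stand on the same side of C1-C8.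

The acetyl unit, C4 with its methyl group and unlabelled oxygen, changes partners. O2-C4 forms and O5-C4 breaks, so one bond forms and one breaks. Along the chain of O2, C3, C1, C8 and O5, the bonds change in turn: C3-C1 rises to a double bond, C8-O5 rises to a double bond, O2-C3 drops to a single bond, and C1-C8 drops to a single bond. The carbon chain itself stays intact, and no hydrogen moves.

What is new in the product `C[C:4](=O)[O:2]/[C:3](C)=[CH:1]\[CH:8]=[O:5]` is an enol ester at O2, with C3 now bearing that oxygen, and an aldehyde at C8. O2 and C8 stand cis across the new alkene C3-C1.

Gas phase, electronic energies, barriers from the reactant at its lowest located minimum; the geometries come from B3LYP-D3(BJ)/def2-SVP. At B3LYP/def2-SVP this step's barrier is 15.3 kcal/mol, at B3LYP-D3(BJ)/def2-SVP 13.5 kcal/mol: a move by -1.8 kcal/mol. Eight of ten of the 160 steps of its class computed alike show a move between -1.7 kcal/mol and +0.3 kcal/mol, with a median of -0.1 kcal/mol: this step lies under the lower end of that span. Between B3LYP/def2-SVP and B3LYP-D3(BJ)/def2-SVP the class's median move is small, -0.1 kcal/mol: on a next step of this class computed alike it is the allowance that counts: 1.6 kcal/mol around the barrier at B3LYP/def2-SVP with the median added, as in eight of ten or more of these steps. This step's own sum, 15.2 kcal/mol, misses its barrier at B3LYP-D3(BJ)/def2-SVP by 1.7 kcal/mol: more than the allowance.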